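The bonds to be made and broken in `CC(=O)/[C:6](C)=[C:4](/[NH2:1])[CH3:8]>>CC(=O)[C:6](C)([C-:4]=[NH2+:1])[CH3:8]` are two: C8-C6 forms and C8-C4 breaks. A class means here the same pattern of bonds that form, break or change their order, between the same elements; its members are steps of two public data sets, computed anew.

What is the starting molecule? The reactant, `CC(=O)/[C:6](C)=[C:4](\[CH3:8])[NH2:1]`, is a neutral open chain, and its one carbon-carbon double bond joins C6 to C4. C6 bears an acetyl group and a methyl group that carries no label. C4 bears the amino group, N1 with its two hydrogens, and the methyl group whose carbon is C8.

Which atom changes its partner? C8 does. It starts on C4 and ends on the neighbouring atom C6, and it carries its three hydrogens with it. Every other hydrogen stays on the atom that holds it in the reactant, and the acetyl group stays on C6.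

What becomes of the remaining bonds between the reacting atoms? C6-C4 drops to a single bond. C4-N1 rises to a double bond.

What shape do the reacting atoms take on the way? At the saddle point C8, C6 and C4 form a ring of three atoms. N1 lies outside that ring, and with it the bond C4-N1.

What is new in the product, `CC(=O)[C:6](C)([CH3:8])[C-:4]=[NH2+:1]`? C6 now bears four carbon atoms: the acetyl carbon, the unlabelled methyl carbon, C8 and C4. C4 is bonded to C6 and N1 alone and bears a formal negative charge. N1 keeps its two hydrogens and bears a formal positive charge. The two formal charges cancel.

On geometries from B3LYP-D3(BJ)/def2-SVP throughout: electronic energies in the gas phase, with barriers from the minimum at the reactant end of the path.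

Between B3LYP/def2-SVP and B3LYP-D3(BJ)/def2-SVP this step's barrier moves by -0.2 kcal/mol: from 78.3 kcal/mol to 78.1 kcal/mol. That move has a median of -0.1 kcal/mol in its class (116 steps computed alike) and runs from -0.6 kcal/mol to +0.3 kcal/mol in eight of ten: this step lies inside that span. Between B3LYP/def2-SVP and B3LYP-D3(BJ)/def2-SVP the class's median move is small, -0.1 kcal/mol: on a next step of this class computed alike it is the allowance that counts: 0.5 kcal/mol around the barrier at B3LYP/def2-SVP with the median added, as in eight of ten or more of these steps. On this step itself 78.3 kcal/mol with the median added gives 78.2 kcal/mol, 0.1 kcal/mol from the 78.1 kcal/mol at B3LYP-D3(BJ)/def2-SVP: within that allowance; with nothing added the two barriers lie 0.2 kcal/mol apart; this step is itself among the 116 steps counted.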